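Question: how high is the barrier of the step `CC/[N:1]=[C:7](\C)[CH-:9][N+:6]#[C:4]C>>CC[n:1]1[c:4](C)[n:6][cH:9][c:7]1C`, and which different numbers can that one barrier be quoted as?

In the reactant as drawn, N1 carries an ethyl group and is double-bonded to C7. C7 carries a methyl group and is bonded to C9, the carbon with one hydrogen and the formal negative charge. C9 is bonded to N6, which has the formal positive charge and a triple bond to C4, and C4 carries a methyl group. The ends of this open chain are N1 and C4, and the bond that forms is C4-N1. The product has a five-membered ring. In the drawing, C9-C7 rises to a double bond and C7-N1 drops to a single bond, while C4-N6 is triple on the left and double on the right. As drawn, from left to right, this step is a ring closure of a C-imidoyl nitrile ylide to an imidazole.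

Three questions are open. How high is the saddle point on the way to C4-N1? From which minimum is it counted? How does the number move with the level of theory and with the medium?

The level is ωB97M-V/def2-TZVP//B3LYP-D3(BJ)/def2-SVP in the gas phase and the energies are given in electronic energy, unless something else is named; a barrier is counted from the reactant at its lowest located minimum. The calculation finds a 0.7 kcal/mol barrier in electronic energy above the reactant at its lowest located minimum at ωB97M-V/def2-TZVP//B3LYP-D3(BJ)/def2-SVP in the gas phase.

The minimum at the reactant end of the path is a starting point of its own. From there, the same saddle point carries a 0.8 kcal/mol barrier in electronic energy above the minimum at the reactant end of the path at ωB97M-V/def2-TZVP//B3LYP-D3(BJ)/def2-SVP in the gas phase.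

Now the level of theory: with the saddle point and the minima on both sides kept as optimised at B3LYP-D3(BJ)/def2-SVP, the barrier in electronic energy above the reactant at its lowest located minimum in the gas phase comes to 1.3 kcal/mol at B3LYP-D3(BJ)/def2-SVP, 3.1 kcal/mol at B3LYP/6-31G(d), 2.1 kcal/mol at B3LYP-D3(BJ)/def2-TZVP, 2.3 kcal/mol at M06-2X/6-31G(d) and 0.7 kcal/mol at ωB97M-V/def2-TZVP. Taking the shifts one by one, going from B3LYP-D3(BJ)/def2-SVP to B3LYP/6-31G(d)//B3LYP-D3(BJ)/def2-SVP, in electronic energy in the gas phase, raises the barrier, counted from the reactant at its lowest located minimum, by 1.8 kcal/mol. Next, going from B3LYP-D3(BJ)/def2-SVP to B3LYP-D3(BJ)/def2-TZVP//B3LYP-D3(BJ)/def2-SVP, in electronic energy in the gas phase, moves the barrier, counted from the reactant at its lowest located minimum, by 0.8 kcal/mol, which counts as about the same. For the third comparison, going from B3LYP-D3(BJ)/def2-SVP to M06-2X/6-31G(d)//B3LYP-D3(BJ)/def2-SVP, in electronic energy in the gas phase, moves the barrier, counted from the reactant at its lowest located minimum, by 0.9 kcal/mol, which counts as about the same.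

The medium comes last, with two solvents, each in two continuum models. For the first solvent, going from the gas phase to a conductor-like polarizable continuum model of acetonitrile at B3LYP-D3(BJ)/def2-SVP, in electronic energy, raises the barrier, counted from the reactant at its lowest located minimum, by 1.3 kcal/mol; going from the gas phase to the SMD (solvation model based on density) continuum model of acetonitrile at B3LYP-D3(BJ)/def2-SVP, in electronic energy, raises the barrier, counted from the reactant at its lowest located minimum, by 1.2 kcal/mol. For the second solvent, going from the gas phase to a conductor-like polarizable continuum model of toluene at B3LYP-D3(BJ)/def2-SVP, in electronic energy, moves the barrier, counted from the reactant at its lowest located minimum, by 0.7 kcal/mol, which counts as about the same; going from the gas phase to the SMD (solvation model based on density) continuum model of toluene at B3LYP-D3(BJ)/def2-SVP, in electronic energy, moves the barrier, counted from the reactant at its lowest located minimum, by 0.6 kcal/mol, which counts as about the same.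

Where does the step lead? The ring closure has a -62.2 kcal/mol reaction energy in electronic energy between the minima at the two ends of the path at B3LYP-D3(BJ)/def2-SVP in the gas phase. It also has a -68.1 kcal/mol reaction energy in electronic energy between the minima at the two ends of the path at ωB97M-V/def2-TZVP//B3LYP-D3(BJ)/def2-SVP in the gas phase.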